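The question: in `[CH:3]#[N+:9][NH-:6].COC(=O)c1ccc([C:1]#[CH:7])cc1>>COC(=O)c1ccc(-[c:1]2[cH:3][n:9][nH:6][cH:7]2)cc1`, which bonds change between which labelled atoms, and where does the computed barrier of this step stand within its class?

C3 of the first molecule carries one hydrogen and is joined by a triple bond to N9, which bears the formal positive charge. Next to N9 stands N6, which carries one hydrogen and the formal negative charge. The second molecule is a methyl benzoate with a carbon-carbon triple bond at the ring position para to the ester group: C1 is the alkyne carbon attached to the benzene ring, and C7 is the terminal alkyne carbon, with one hydrogen.

As drawn, from left to right, this step is a 1,3-dipolar cycloaddition of a nitrile imine to an alkyne.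

Two bonds form. C3-C1 joins the carbon end of the first molecule to the alkyne carbon that bears the benzene ring, and N6-C7 joins the nitrogen end to the terminal alkyne carbon. The product holds a five-membered ring with the atoms in the sequence C1, C3, N9, N6, C7. In that ring N6 has a hydrogen and N9 has none. C3-N9 and C1-C7, each drawn as a triple bond in its reactant, are ring bonds of the product, and the drawing of the product carries no formal charges. The benzene ring with its ester group stands on C1, the ring atom flanked by C3 and C7.

Barriers are heights above the separated molecules; barriers are told in electronic energy, at B3LYP-D3(BJ)/def2-SVP; no structure was relaxed in a solvent model: each such model acts on the gas-phase geometries as they are. From the gas phase to a conductor-like polarizable continuum model of acetonitrile this step's barrier goes from 6.7 kcal/mol to 8.8 kcal/mol; that makes a shift of +2.1 kcal/mol. With 341 steps of this class counted, the median shift of the barrier is +2.1 kcal/mol; eight of ten lie between +1.3 kcal/mol and +3.1 kcal/mol; this step belongs to those counted and lies within that span. With a further step of the class in view, the barrier in the conductor-like model of acetonitrile is estimated as the one in the gas phase plus 2.1 kcal/mol; that estimate has a margin of 1.0 kcal/mol, the farthest that the span runs from its median; such a margin leaves the continuum model's own error aside. Put to this step, the rule gives 6.7 kcal/mol plus 2.1 kcal/mol, or 8.8 kcal/mol: to the tenth the barrier computed in the conductor-like model of acetonitrile; had nothing been added, 2.1 kcal/mol would lie between the two.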